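Which bonds does the step `C[Se@@:6]([CH2:5][C:7](c1ccc(F)cc1)=[CH2:3])=[O:9]>>C[Se:6][O:9][CH2:3][C:7](c1ccc(F)cc1)=[CH2:5]` make and break, and what barrier does the calculation give for it? C3-O9 has to form and C5-Se6 has to break. The step drawn here, read from left to right, is a [2,3]-sigmatropic rearrangement of an allylic sulfoxide or selenoxide (the Mislow-Evans type). The reactant is an open-chain selenoxide. Its selenium atom Se6 carries three groups: a methyl group, the oxygen O9 on a double bond, and the methylene carbon C5. The drawing gives Se6 a defined configuration. C5 is joined to C7, the inner carbon of the alkene, and C7 holds a para-fluorophenyl ring and a double bond to the terminal methylene carbon C3. The fluorine is a substituent on that ring and belongs to none of the changing bonds. O9 and C3 are the two ends that meet, and the chain between them runs through Se6, C5 and C7. At the saddle point these reacting atoms form a ring of five atoms. Three further bonds change in the same step: C7-C5 rises to a double bond, C3-C7 drops to a single bond, and Se6-O9 drops to a single bond. The new bond in the product joins O9 to C3, which is now a methylene carbon bearing oxygen. O9 bears both C3 and Se6, while Se6 bears only the methyl group and O9 and is drawn with no configuration. C5 is the new terminal methylene carbon of the alkene, and C7 keeps its aryl ring. On geometries from B3LYP-D3(BJ)/def2-SVP throughout: electronic energies in the gas phase, with barriers from the reactant at its lowest located minimum. This step's barrier reads 10.6 kcal/mol at B3LYP/def2-SVP and 8.5 kcal/mol at B3LYP-D3(BJ)/def2-SVP, a move by -2.1 kcal/mol. The class's own record, 63 steps computed alike: a median move of -0.8 kcal/mol, eight of ten from -1.4 kcal/mol to 0.0 kcal/mol: this step lies under the lower end of that span. Add the class's median to a barrier at B3LYP/def2-SVP: in eight of ten or more of these steps the sum lay within 0.8 kcal/mol of the barrier at B3LYP-D3(BJ)/def2-SVP; on a next step of the class allow for as much. For this step the sum did not come within the allowance: 9.8 kcal/mol, 1.3 kcal/mol from its barrier at B3LYP-D3(BJ)/def2-SVP; without the median added the miss is 2.1 kcal/mol; this step is one of the 63 steps counted.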